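How high is the barrier to turning the amide bond in this spiro compound? The molecule is `[cH:2]1cccn[c:6]1[C:5]([N:7]1[CH2:3]CC2([CH2:1]1)CCN(c1nc(NCc3c(Cl)cc(Cl)cc3)ccn1)CC2)=[O:4]`. The moving part is C5-N7, which joins the carbonyl carbon C5, bearing O4 and the pyridine ring through C6, to the pyrrolidine nitrogen N7. The step is a rotation around the carbon-nitrogen bond in a tertiary amide. N7 carries the ring methylenes C1 and C3; C1 is bonded to the spiro carbon, and C3 to a further ring methylene. Both energies and geometries come from a neural network potential named OrbMol v2.

The forecaster, given the structures, the kind of step and a remark on the starting form and no number, traced the barrier mainly to breaking the overlap between the N7 lone pair and the carbonyl, and took a pyrrolidine amide to hold its nitrogen nearly flat, which argued for a fairly high value. It judged that the pyridine on C5 took some of this back by competing with the nitrogen for the carbonyl. That ring, twisted by crowding in the starting form, could turn toward the carbonyl plane at the saddle point with its nitrogen kept away from O4, although its electron-poor character offset part of the gain. In the gas phase nothing stabilised the polar starting form, which pointed lower still. The two forms, it reasoned, differed only in which ring methylene faced the oxygen, and the end form put the less encumbered C3 against the pyridine, with the spiro centre remote, making that form marginally the more stable. At the transition state it pictured N7 pyramidalising and C5-N7 stretching as it lost its double-bond character.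

In the first minimum C3 stands on the side of O4, and in the second minimum C1 does. Barriers start from the starting form, in gas-phase electronic energy. The calculation gives a 22.8 kcal/mol barrier. The path was followed from a single starting conformer. For the barrier the forecast came to 14.5 kcal/mol, 8.3 kcal/mol too low. The second minimum sits 5.5 kcal/mol above the first. For the end minus the start the guess stood at -0.2 kcal/mol, 5.7 kcal/mol too low. The same profile holds a return barrier of 17.3 kcal/mol. OrbMol v2 imitates ωB97M-V with def2-TZVPD. The geometry follows the same three points. At the saddle point C5-N7 stands at 1.42 Å; it is 1.35 Å in the first minimum and 1.35 Å in the second minimum. The guess for the axis at the transition state, 1.44 Å, turned out 0.02 Å too long. The sum of the three bond angles at N7 reads about 335° at the transition state, against 359° in the first minimum and 358° in the second minimum. At the saddle point both groups on N7 lean toward O4, one on each face of the carbonyl plane. The torsion O4-C5-N7-C3 is about -5° in the first minimum, 64° in the transition state and about 165° in the second minimum. The dihedral angle O4-C5-N7-C1 reads -62° in the transition state, against about -170° in the first minimum and about 5° in the second minimum. C5-C6 is 1.51 Å in the first minimum, 1.50 Å at the saddle point and 1.51 Å in the second minimum. In the first minimum the departure from flat about C5-C6 is about 15°, at the saddle point about 15°, in the second minimum about 25°. A turn about C5-C6 comes with the motion. Just one of the two paths over the top was computed.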